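The bonds to be made and broken, named by their atom labels, stand in the labelled reaction `F[B-:8](F)([CH2:3][CH:9]=[CH2:6])[N+:1](Cc1ccoc1)=[CH2:5]>>F[B:8](F)[N:1](Cc1ccoc1)[CH2:5][CH2:6][CH:9]=[CH2:3]`. The step drawn here, read from left to right, is a transfer of the allyl group from boron to the imine carbon within the adduct of an allylborane with an imine, over a ring of six, giving an aminoborane. In the reactant, B8 carries a formal negative charge and two fluorines, and it is bonded to N1 and C3. N1 carries a formal positive charge, is joined to C5 by a double bond, and bears a methylene group that links it to a furan ring, at a ring carbon one atom removed from the ring oxygen. C5 is a methylene end. C3 is the methylene carbon of the allyl group, bonded to C9, which carries one hydrogen and is joined by a double bond to C6, a methylene end. C6-C5 forms and C3-B8 breaks. N1-C5 drops to a single bond, C6-C9 drops to a single bond, and C9-C3 rises to a double bond. In the product, no atom carries a formal charge. B8 has three bonds, two to fluorine and one to N1. A chain of four carbons runs from N1 through C5, C6 and C9 to C3, a methylene end. Nothing was optimised in a solvent model: the gas-phase geometries are kept, and the energy in such a model is computed on them as they are; all barriers rest on electronic energies from B3LYP-D3(BJ)/def2-SVP; a barrier is counted from the reactant at its lowest located minimum. This step's numbers are for its boat transition state. This step's barrier is 11.9 kcal/mol in the gas phase and 13.1 kcal/mol in a conductor-like polarizable continuum model of toluene; that makes a shift of +1.2 kcal/mol. With 81 steps of this class counted, the shifts centre on a median of +1.2 kcal/mol, with eight of ten inside +0.5 kcal/mol to +1.8 kcal/mol; this step, itself counted, lies within that span. If a further step of this class is in question, add 1.2 kcal/mol to its barrier in the gas phase to estimate the one in the conductor-like model of toluene, in most cases within 0.7 kcal/mol, the span's greatest distance from the median; the margin speaks of the shift alone and leaves open whether the continuum model is right; more than half of the median shift is margin here (0.7 kcal/mol of 1.2 kcal/mol): the direction carries to a further step, the size much less so. Put to this step, the rule gives 11.9 kcal/mol plus 1.2 kcal/mol, or 13.1 kcal/mol: to the tenth the barrier computed in the conductor-like model of toluene; without the 1.2 kcal/mol of the rule the gap is 1.2 kcal/mol.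

How often such an estimate holds was counted on some computed cases of the class; for further cases it may hold less often.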